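Student: For `C[C:3](C)=[N+:7]([C:1]#N)[C-:8](C)C>>C[C:3](C)=[N:7][C:8](C)(C)[C:1]#N`, how high is the barrier, and what does the transition state look like?

Tutor: Let's start where the forecaster started, with nothing but the structures. The forecaster thought at once of a high-energy ylide and of a cyano group that would shift to the neighbouring carbon.

Now read the drawing with care. In the reactant, N7 carries the formal positive charge and C8 the formal negative charge. N7 is double-bonded to C3 and also holds C1, the cyano carbon. Two methyl groups sit on C3 and two more on C8. C1 must leave N7 for C8, so C8-C1 forms and N7-C1 breaks. In the product N7 is neutral, and C8 is a quaternary carbon bearing two methyl groups, the cyano group and N7.

From there the forecaster built its case step by step. It reasoned that a charged ylide going over to a neutral imine with a strong new carbon-carbon bond should release a great deal of energy. The forecaster pictured the linear cyano group bridging the two atoms through its sp carbon. It expected the cyano pi system to accept electron density from C8 as the bond to N7 loosened. The forecaster argued that the two methyl groups on C8 would raise the energy of the carbanion and push it to react. The large driving force and the bridged arrangement should keep the barrier low for a shift of this kind. The forecaster concluded that the transition state would be early and would still look like the ylide. At that point N7-C1 should have stretched only moderately from its short starting value, and the new C8-C1 bond should still be long.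

Let's take the calculation one quantity at a time, beginning with N7-C1, the bond that breaks. The calculation has N7-C1 at 1.37 Å at the reactant end of the path and N7-C1 at 1.39 Å at the transition state. The forecast of 1.60 Å for N7-C1 is 0.21 Å longer than the calculated value.

Now the new bond. The optimised structures have C8-C1 at 1.49 Å at the product end of the path and C8-C1 at 1.85 Å at the transition state. The forecast of 2.05 Å for C8-C1 is 0.20 Å longer than the calculated value.

Lengths are one measure of the change, and bond orders are another. For those, note that bond orders are Wiberg bond orders in the IAO basis and charges are IAO charges, at B3LYP-D3(BJ)/def2-SVP. The saddle point carries a C8-C1 bond order of 0.41 at the transition state, an N7-C1 bond order of 0.97 and a C3-N7 bond order of 1.41. C8-C1 has covered 40% of the way to its product bond order, while N7-C1 has covered 11% of the way to its product bond order. On average the two forming and breaking bonds stand at 25% of their change in bond order. As to where this point falls on the path, the blind forecast that the transition state would be early holds: this is an early transition state. The path runs in one stage, and along the path N7-C1 lags behind C8-C1.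

You can also follow the three atoms at the heart of the shift through their charges. On the migrating carbon the calculation gives a charge of 0.21 e on C1 at the reactant end of the path and a charge of 0.16 e on C1 at the transition state. The atom it leaves has a charge of -0.01 e on N7 at the reactant end of the path and a charge of -0.06 e on N7 at the transition state. The atom that receives it has a charge of 0.00 e on C8 at the reactant end of the path and a charge of 0.02 e on C8 at the transition state.

That leaves the height of the climb, and here we need a convention. What follows is electronic energy at M06-2X/def2-TZVP on geometries from B3LYP-D3(BJ)/def2-SVP in the gas phase wherever nothing else is named, with each barrier counted from the minimum at the reactant end of the path. The whole step comes with a reaction energy of -53.0 kcal/mol in electronic energy between the minima at the two ends of the path at M06-2X/def2-TZVP//B3LYP-D3(BJ)/def2-SVP in the gas phase. Now for the barrier you asked about. The barrier in electronic energy above the minimum at the reactant end of the path in the gas phase, always with the saddle point and the minima on both sides as optimised at B3LYP-D3(BJ)/def2-SVP, comes to 20.4 kcal/mol at B3LYP-D3(BJ)/def2-SVP, 19.4 kcal/mol at ωB97M-V/def2-TZVP and 19.6 kcal/mol at M06-2X/def2-TZVP. The blind forecast of 12.0 kcal/mol for the barrier in electronic energy above the minimum at the reactant end of the path at M06-2X/def2-TZVP//B3LYP-D3(BJ)/def2-SVP in the gas phase lies 7.6 kcal/mol under the calculated value.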